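`Fc1cccc(C[C:2]#[CH:1])c1.Cl[B:3](Cl)[Cl:5]`

C2-B3 and C1-Cl5 are the two bonds to make and B3-Cl5 is the bond to break in `Fc1cccc(C[C:2]#[CH:1])c1.Cl[B:3](Cl)[Cl:5]>>Fc1cccc(C/[C:2](=[CH:1]/[Cl:5])[B:3](Cl)Cl)c1`. As drawn, from left to right, this step is a haloboration of an alkyne, boron and the halogen adding to one side over four centres. Reading the drawing the way I read any scheme, C1 is the end carbon of the alkyne and still carries its hydrogen, and C2 is the carbon joined to the methylene group that leads to the fluorinated benzene ring. Cl5 starts on boron and ends on C1, and boron ends on C2 with its two remaining chlorines. C2-C1 drops to a double bond.

As somebody who has to decide whether to trust a computed barrier, I have two plain questions. How high is the barrier for this step? And how far does that figure shift when I change the level of theory and leave the structures alone?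

The saddle point and the minima on both sides were optimised at B3LYP-D3(BJ)/def2-SVP. Every other level in this account is a single point on those structures. The level is B3LYP-D3(BJ)/def2-SVP in the gas phase, the energies are given in electronic energy and a barrier is counted from the complex of the two partners, unless something else is named.

Starting with the level that produced the structures, the calculation arrives at a barrier that comes to 21.5 kcal/mol in electronic energy above the complex of the two partners at B3LYP-D3(BJ)/def2-SVP in the gas phase. The step as a whole comes out with a -13.1 kcal/mol reaction energy in electronic energy between the minima at the two ends of the path at B3LYP-D3(BJ)/def2-SVP in the gas phase.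

Now the atoms stay where they are and only the scoring changes. Next by name is B3LYP/6-31G(d). What does the same saddle point cost there? The answer is a barrier that comes to 22.1 kcal/mol in electronic energy above the complex of the two partners at B3LYP/6-31G(d)//B3LYP-D3(BJ)/def2-SVP in the gas phase. For the two ends of the step, the calculation has a -16.5 kcal/mol reaction energy in electronic energy between the minima at the two ends of the path at B3LYP/6-31G(d)//B3LYP-D3(BJ)/def2-SVP in the gas phase. In electronic energy in the gas phase, the change from B3LYP-D3(BJ)/def2-SVP to B3LYP/6-31G(d)//B3LYP-D3(BJ)/def2-SVP moves the barrier, counted from the complex of the two partners, by 0.6 kcal/mol: the two values count as about the same.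

The remaining level carries a different name altogether, M06-2X/6-311+G(d,p). What does it make of the same structures? Here the step has a barrier that comes to 25.6 kcal/mol in electronic energy above the complex of the two partners at M06-2X/6-311+G(d,p)//B3LYP-D3(BJ)/def2-SVP in the gas phase. From end to end, the path shows a -9.8 kcal/mol reaction energy in electronic energy between the minima at the two ends of the path at M06-2X/6-311+G(d,p)//B3LYP-D3(BJ)/def2-SVP in the gas phase. In electronic energy in the gas phase, the change from B3LYP-D3(BJ)/def2-SVP to M06-2X/6-311+G(d,p)//B3LYP-D3(BJ)/def2-SVP raises the barrier, counted from the complex of the two partners, by 4.1 kcal/mol.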